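`C[CH:1]=[N+:9]=[N-:2].C/[CH:3]=[N:8]/c1ccc(Cl)cc1`

Student: What goes on, bond by bond, when this diazo compound meets this imine?

Tutor: The bonds to be made are C1-C3 and N2-N8, in the reaction `C[CH:1]=[N+:9]=[N-:2].C/[CH:3]=[N:8]/c1ccc(Cl)cc1>>C[C@@H:1]1[N:9]=[N:2][N:8](c2ccc(Cl)cc2)[C@@H:3]1C`. None of the drawn bonds breaks. C1-N9 drops to a single bond, and C3-N8 drops to a single bond.

Let us read the drawing slowly, atom by atom. On the left, C1 carries a methyl group and one hydrogen, and it is doubly bonded to N9. N9 bears the formal positive charge and is doubly bonded to N2, the terminal nitrogen with the formal negative charge. In the imine, C3 carries a methyl group and one hydrogen, and it is doubly bonded to N8, which carries the chlorophenyl ring. On the right, C1 and C3 are joined, N2 and N8 are joined, and N9 and N2 share a double bond. The product as drawn has a five-membered ring with three nitrogens in a row, and each ring carbon holds a methyl group.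

As drawn, from left to right, this step is a 1,3-dipolar cycloaddition of a diazo compound to an imine.

The atoms to keep in view are C1, C3, N2 and N8. Energies are given in electronic energy at B3LYP-D3(BJ)/def2-SVP in the gas phase, unless something else is named, and a barrier is counted from the complex of the two partners. And by bond order is meant the Wiberg bond order in the IAO basis, by charge the IAO charge.

Now look at the pairs that have to join, C1 with C3 and N2 with N8. At 2% of the stretch of the path in which the bonds change the electronic energy at B3LYP-D3(BJ)/def2-SVP in the gas phase is 8.4 kcal/mol above the complex of the two partners, with C1-C3 at 2.59 Å (bond order 0.08), N2-N8 at 2.69 Å (0.04).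

Do C1-C3 and N2-N8 change together or one after the other? Along the path C1-C3 changes before N2-N8. The path has a single stage.

Where does the transition state lie? The transition state lies at 27% of the stretch of the path in which the bonds change. How far have the bond changes around C1, C3, N2 and N8 come there? Judged by how far the bond changes have come at the transition state, 34% on average (under 40% early, over 60% late), the transition state is early; the per cent of the stretch says where it lies on the way, which is another measure.

How high is the climb to the structure in which C1-C3 and N2-N8 are forming? The calculation gives a barrier in electronic energy above the complex of the two partners at B3LYP-D3(BJ)/def2-SVP in the gas phase that comes to 18.2 kcal/mol. Beside it stands a barrier in electronic energy above the complex of the two partners at ωB97M-V/def2-TZVP//B3LYP-D3(BJ)/def2-SVP in the gas phase that comes to 20.1 kcal/mol.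

Which of the two new bonds has come further at that point? At the transition state, N2-N8 is less advanced than C1-C3. The atoms to read there are once more C1, C3, N2 and N8: at 27% of the stretch of the path in which the bonds change the electronic energy at B3LYP-D3(BJ)/def2-SVP in the gas phase is 18.2 kcal/mol above the complex of the two partners, with C1-C3 at 2.03 Å (bond order 0.47), N2-N8 at 2.37 Å (0.22).

At 27% of that stretch the path is not yet at its end: the energy there lies 39.8 kcal/mol above the minimum at the product end of the path. The step has a reaction energy in electronic energy between the minima at the two ends of the path at B3LYP-D3(BJ)/def2-SVP in the gas phase that comes to -21.6 kcal/mol.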